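`Cl[C:8]#[CH:1].C[B:7](Cl)[Cl:5]`

Notes to self, reading the structures: C8 of the alkyne `Cl[C:8]#[CH:1]` carries a chlorine and is triply bonded to C1, which carries a hydrogen. B7 of `C[B:7](Cl)[Cl:5]` carries a methyl group and two chlorines, one of them Cl5, and has three bonds as drawn. The whole step: `Cl[C:8]#[CH:1].C[B:7](Cl)[Cl:5]>>C[B:7](Cl)/[CH:1]=[C:8](/Cl)[Cl:5]`. The step drawn here, read from left to right, is a haloboration of an alkyne, boron and the halogen adding to one side over four centres. Three drawn bond changes to keep track of: C1-B7 forms, B7-Cl5 breaks, and C8-Cl5 forms, which moves Cl5 from boron to carbon. C1-C8 is drawn triple on the left and double on the right. In the product, C1 bears a hydrogen and the boron group, B7 bears the methyl group and one chlorine, and C8 bears two chlorines.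

Counted from the separated molecules: electronic energies, gas phase, geometries from B3LYP-D3(BJ)/def2-SVP throughout. This step's barrier is 20.8 kcal/mol at M06-2X/def2-TZVP and 18.2 kcal/mol at ωB97M-V/def2-TZVP: it moves by -2.6 kcal/mol. The class's own record, 53 steps computed alike: a median move of -2.4 kcal/mol, eight of ten from -3.1 kcal/mol to -1.9 kcal/mol: this step lies inside that span. In eight of ten or more of these steps the class's median, added to the barrier at M06-2X/def2-TZVP, gave the barrier at ωB97M-V/def2-TZVP to within 0.7 kcal/mol: on a next step of the class computed alike allow for that much. With nothing added this step's barrier at M06-2X/def2-TZVP lies 2.6 kcal/mol from the one at ωB97M-V/def2-TZVP; the class's median brings it to 18.4 kcal/mol, which is 0.2 kcal/mol off: within the allowance. None of the 53 steps counted is this step.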